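`O=S(=O)(c1ccccc1)[C:1]([CH:9]=[CH2:8])=[CH2:2].FC[CH:5]=[O:6]`

Two new bonds have to be made, C8-C5 and C2-O6, in this step: `O=S(=O)(c1ccccc1)[C:1]([CH:9]=[CH2:8])=[CH2:2].FC[CH:5]=[O:6]>>O=S(=O)(c1ccccc1)[C:1]1=[CH:9][CH2:8][C@@H:5](CF)[O:6][CH2:2]1`. No pair of bonded atoms comes apart. C5-O6 drops to a single bond, C8-C9 drops to a single bond and C1-C2 drops to a single bond, while C9-C1 rises to a double bond. The new ring runs through C1, C9, C8, C5, O6 and C2, six atoms, with the phenylsulfonyl group on C1 and the fluoromethyl group on C5. 

As drawn, from left to right, this step is a hetero-Diels-Alder reaction of a diene with a heterodienophile.

How high is the saddle point of this step, the endo transition state, and what is meant when one height is quoted for it? Which kind of energy stands behind the figure, and from which zero is it counted? Energies are given in electronic energy at ωB97M-V/def2-TZVP//B3LYP-D3(BJ)/def2-SVP in the gas phase and a barrier is counted from the separated molecules, unless something else is named. On that footing the climb to the saddle point is a 17.2 kcal/mol barrier above the separated molecules, in electronic energy at ωB97M-V/def2-TZVP//B3LYP-D3(BJ)/def2-SVP in the gas phase.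

What happens to that figure once the molecules vibrate? Zero-point energy is the vibrational energy that every molecule keeps in its lowest vibrational state. With this term included, the step has a 19.8 kcal/mol barrier above the separated molecules, in electronic energy with zero-point energy at ωB97M-V/def2-TZVP//B3LYP-D3(BJ)/def2-SVP in the gas phase.

What comes with enthalpy? The step then has an 18.7 kcal/mol barrier above the separated molecules, in enthalpy at ωB97M-V/def2-TZVP//B3LYP-D3(BJ)/def2-SVP in the gas phase.

And with free energy? The saddle point now has a 33.9 kcal/mol barrier above the separated molecules, in free energy (harmonic, 1 atm) at ωB97M-V/def2-TZVP//B3LYP-D3(BJ)/def2-SVP in the gas phase. The low modes can be handled in another way, and the treatment after Grimme leads to a 34.2 kcal/mol barrier above the separated molecules, in free energy (low modes after Grimme, 1 atm) at ωB97M-V/def2-TZVP//B3LYP-D3(BJ)/def2-SVP in the gas phase.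

What remains of the kinds of energy is the standard state. Moved to the other standard state, the harmonic treatment comes out as a 32.0 kcal/mol barrier above the separated molecules, in free energy (harmonic, 1 M) at ωB97M-V/def2-TZVP//B3LYP-D3(BJ)/def2-SVP in the gas phase. The treatment after Grimme comes out there as a 32.3 kcal/mol barrier above the separated molecules, in free energy (low modes after Grimme, 1 M) at ωB97M-V/def2-TZVP//B3LYP-D3(BJ)/def2-SVP in the gas phase.

From where is the count taken? So far the zero has been the separated molecules. The count can also start from a second zero. From this second zero the step has a 23.1 kcal/mol barrier above the complex of the two partners, in electronic energy at ωB97M-V/def2-TZVP//B3LYP-D3(BJ)/def2-SVP in the gas phase. In free energy the same saddle point has a 27.6 kcal/mol barrier above the complex of the two partners, in free energy (harmonic, 1 M) at ωB97M-V/def2-TZVP//B3LYP-D3(BJ)/def2-SVP in the gas phase.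

How far apart do the two zeros lie with the method of the geometries?

Counted from the complex of the two partners the barrier in electronic energy at B3LYP-D3(BJ)/def2-SVP in the gas phase is 8.2 kcal/mol higher than counted from the separated molecules. The depth of the complex is no sharp number here: in a double-zeta basis close partners borrow each other's basis functions, and that lowers both the complex and the transition state by a few kcal/mol against the separated molecules.

Where does the step lead? The step has a -24.1 kcal/mol reaction energy between the minima at the two ends of the path, in electronic energy at B3LYP-D3(BJ)/def2-SVP in the gas phase. The path shows a -26.2 kcal/mol reaction energy between the minima at the two ends of the path, in electronic energy at ωB97M-V/def2-TZVP//B3LYP-D3(BJ)/def2-SVP in the gas phase.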